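Question: for the cycloaddition `C/[CH:6]=[CH:8]/[CH:2]=[CH2:1].N#C/[CH:3]=[CH:4]/C#N>>C[C@H:6]1[CH:8]=[CH:2][CH2:1][C@H:3](C#N)[C@H:4]1C#N`, how high is the barrier, and how does the number depend on the level at which it is evaluated?

Answer. Two bonds have to be made: C1-C3 forms and C6-C4 forms, and these join the diene `[CH2:1]=[CH:2]/[CH:8]=[CH:6]/C` to the dinitrile `N#C/[CH:3]=[CH:4]/C#N`. No bond is broken outright. Within the diene, C1-C2 drops to a single bond and C8-C6 drops to a single bond, while C2-C8 rises to a double bond. Within the dinitrile, C3-C4 drops to a single bond. The methyl group stands on C6, and each of C3 and C4 carries a cyano group, so the product `C[C@H]1C=CC[C@H](C#N)[C@H]1C#N` is a cyclohexene with three substituents on neighbouring ring carbons. At the saddle point the reacting atoms form a ring of six atoms. That saddle point and the minima on both sides were optimised at B3LYP-D3(BJ)/def2-SVP in the gas phase; every other level named below is a single point on those structures.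

Two things are open. What barrier does each level assign to this step? By how much does each of them stand away from the value of the geometry's own level?

A convention comes before any energy: barriers are counted from the separated molecules; unless something else is named they are given in electronic energy, in the gas phase, at B3LYP-D3(BJ)/def2-SVP.

For the barriers, keeping the structures of the saddle point and of the minima on both sides as B3LYP-D3(BJ)/def2-SVP gave them, the barrier in electronic energy above the separated molecules in the gas phase is 9.5 kcal/mol at B3LYP-D3(BJ)/def2-SVP, 8.7 kcal/mol at B3LYP-D3(BJ)/6-31G(d), 11.1 kcal/mol at M06-2X/6-31G(d), 13.8 kcal/mol at M06-2X/def2-TZVP, 14.8 kcal/mol at ωB97M-V/def2-TZVP and 14.2 kcal/mol at ωB97X-D/6-311+G(d,p).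

The reaction energies belong to the same step. At the geometry's own level the calculation finds a -43.7 kcal/mol reaction energy in electronic energy between the separate, relaxed molecules of the two sides at B3LYP-D3(BJ)/def2-SVP in the gas phase. With the other small basis set there is a -43.7 kcal/mol reaction energy in electronic energy between the separate, relaxed molecules of the two sides at B3LYP-D3(BJ)/6-31G(d)//B3LYP-D3(BJ)/def2-SVP in the gas phase. The next level yields a -51.3 kcal/mol reaction energy in electronic energy between the separate, relaxed molecules of the two sides at M06-2X/6-31G(d)//B3LYP-D3(BJ)/def2-SVP in the gas phase. Its partner with the triple-zeta basis set has a -46.1 kcal/mol reaction energy in electronic energy between the separate, relaxed molecules of the two sides at M06-2X/def2-TZVP//B3LYP-D3(BJ)/def2-SVP in the gas phase. Then comes a -48.3 kcal/mol reaction energy in electronic energy between the separate, relaxed molecules of the two sides at ωB97M-V/def2-TZVP//B3LYP-D3(BJ)/def2-SVP in the gas phase. The remaining level returns a -48.6 kcal/mol reaction energy in electronic energy between the separate, relaxed molecules of the two sides at ωB97X-D/6-311+G(d,p)//B3LYP-D3(BJ)/def2-SVP in the gas phase.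

Now the shifts of the barrier, level by level in the same order. Set against B3LYP-D3(BJ)/def2-SVP, B3LYP-D3(BJ)/6-31G(d)//B3LYP-D3(BJ)/def2-SVP moves the barrier, counted from the separated molecules, by 0.8 kcal/mol, which counts as about the same, both in electronic energy in the gas phase. Set against B3LYP-D3(BJ)/def2-SVP, M06-2X/6-31G(d)//B3LYP-D3(BJ)/def2-SVP raises the barrier, counted from the separated molecules, by 1.6 kcal/mol, both in electronic energy in the gas phase. Set against B3LYP-D3(BJ)/def2-SVP, M06-2X/def2-TZVP//B3LYP-D3(BJ)/def2-SVP raises the barrier, counted from the separated molecules, by 4.3 kcal/mol, both in electronic energy in the gas phase. Set against B3LYP-D3(BJ)/def2-SVP, ωB97M-V/def2-TZVP//B3LYP-D3(BJ)/def2-SVP raises the barrier, counted from the separated molecules, by 5.3 kcal/mol, both in electronic energy in the gas phase. Set against B3LYP-D3(BJ)/def2-SVP, ωB97X-D/6-311+G(d,p)//B3LYP-D3(BJ)/def2-SVP raises the barrier, counted from the separated molecules, by 4.7 kcal/mol, both in electronic energy in the gas phase.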